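Look at the starting ring first: `O=[S:5]1(=O)[CH2:8][C:4](c2ccccc2)=[C:7](C(F)(F)F)[CH2:3]1`. The ring has five atoms: one sulfur, two methylene carbons and two alkene carbons. S5 carries two oxygens and is bonded to both C8 and C3. C8 and C3 each carry two hydrogens and nothing else. C8 is bonded to C4, which bears the phenyl group, and C3 is bonded to C7, which bears the trifluoromethyl group. C4 and C7 are joined by the double bond of the ring.

As drawn, the step runs `O=[S:5]1(=O)[CH2:8][C:4](c2ccccc2)=[C:7](C(F)(F)F)[CH2:3]1>>O=[S:5]=O.FC(F)(F)[C:7]([C:4](c1ccccc1)=[CH2:8])=[CH2:3]`. As drawn, from left to right, this step is a cheletropic loss of sulfur dioxide from a 3-sulfolene to a diene. Two bonds break, C8-S5 and C3-S5, and S5 leaves with its two oxygens. In the drawing, C8-C4 and C7-C3 each rise to a double bond, and C4-C7 drops to a single bond. The phenyl group stays on C4 and the trifluoromethyl group stays on C7.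

The saddle point and the minima on both sides were optimised at B3LYP-D3(BJ)/def2-SVP in gas phase. Every other level here is a single point on those geometries. Two things are open for anyone who wants to plan around this step. How far does the barrier differ from level to level? And how far does the energy between the two sides differ?

Energies are given in electronic energy at B3LYP-D3(BJ)/def2-SVP in the gas phase, unless something else is named, and a barrier is counted from the reactant at its lowest located minimum. First comes the level that differs from the geometry's own in its basis set alone: set against B3LYP-D3(BJ)/def2-SVP, B3LYP-D3(BJ)/6-31G(d)//B3LYP-D3(BJ)/def2-SVP raises the barrier, counted from the reactant at its lowest located minimum, by 3.3 kcal/mol, both in electronic energy in the gas phase. Two levels come next that share one functional and differ from each other in basis set. For the first of this pair, set against B3LYP-D3(BJ)/def2-SVP, M06-2X/6-311+G(d,p)//B3LYP-D3(BJ)/def2-SVP raises the barrier, counted from the reactant at its lowest located minimum, by 8.4 kcal/mol, both in electronic energy in the gas phase. For the second, set against B3LYP-D3(BJ)/def2-SVP, M06-2X/def2-TZVP//B3LYP-D3(BJ)/def2-SVP raises the barrier, counted from the reactant at its lowest located minimum, by 12.3 kcal/mol, both in electronic energy in the gas phase. The last level has a functional of its own: set against B3LYP-D3(BJ)/def2-SVP, PBE0-D3(BJ)/def2-TZVP//B3LYP-D3(BJ)/def2-SVP raises the barrier, counted from the reactant at its lowest located minimum, by 13.7 kcal/mol, both in electronic energy in the gas phase.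

What, then, are the barriers themselves? In the calculation, with the saddle point and the minima on both sides kept as optimised at B3LYP-D3(BJ)/def2-SVP, the barrier in electronic energy above the reactant at its lowest located minimum in the gas phase comes to 20.4 kcal/mol at B3LYP-D3(BJ)/def2-SVP, 23.7 kcal/mol at B3LYP-D3(BJ)/6-31G(d), 28.8 kcal/mol at M06-2X/6-311+G(d,p), 32.7 kcal/mol at M06-2X/def2-TZVP and 34.0 kcal/mol at PBE0-D3(BJ)/def2-TZVP.

Now the two sides of the reaction: the ring on one side, sulfur dioxide and the diene on the other. The geometry's own level comes first, with a reaction energy in electronic energy between the separate, relaxed molecules of the two sides at B3LYP-D3(BJ)/def2-SVP in the gas phase that comes to 8.2 kcal/mol. Next stand a reaction energy in electronic energy between the separate, relaxed molecules of the two sides at B3LYP-D3(BJ)/6-31G(d)//B3LYP-D3(BJ)/def2-SVP in the gas phase that comes to 12.0 kcal/mol and a reaction energy in electronic energy between the separate, relaxed molecules of the two sides at M06-2X/6-311+G(d,p)//B3LYP-D3(BJ)/def2-SVP in the gas phase that comes to 11.9 kcal/mol. The remaining two entries are a reaction energy in electronic energy between the separate, relaxed molecules of the two sides at M06-2X/def2-TZVP//B3LYP-D3(BJ)/def2-SVP in the gas phase that comes to 15.6 kcal/mol and a reaction energy in electronic energy between the separate, relaxed molecules of the two sides at PBE0-D3(BJ)/def2-TZVP//B3LYP-D3(BJ)/def2-SVP in the gas phase that comes to 25.0 kcal/mol.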